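What is bonded to what on each side of this step, and which bonds are new or gone?

Look at the groups around the reacting atoms in `C[Si:6](C)(C)[C:1](c1c(F)c(F)c(F)c(F)c1F)=[O:8]>>C[Si:6](C)(C)[O:8][C:1]c1c(F)c(F)c(F)c(F)c1F`. On the left, C1 is a carbonyl carbon with three neighbours: the oxygen O8, joined to it by a double bond; the silicon Si6; and a carbon of a benzene ring. Si6 carries three methyl groups beside its bond to C1, which places a trimethylsilyl group on the carbonyl carbon. O8 is a terminal oxygen, bonded to C1 alone. The ring has six members, and a fluorine stands on each of the five ring carbons that carry no side chain, which makes it a pentafluorophenyl group. Two of those fluorines stand on the ring positions right next to the point of attachment.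

As drawn, from left to right, this step is a 1,2-shift of silicon from carbon to oxygen in an acylsilane.

The left-hand molecule is a neutral acylsilane. The right-hand molecule is a neutral isomer of it, a carbene. There, C1 has two neighbours as drawn, O8 and the ring carbon, each through a single bond. O8 also has two neighbours, C1 and Si6, and forms a bridge between the carbene carbon and the trimethylsilyl group. Si6-O8 is the new bond on the product side. Si6-C1 is lost: silicon leaves C1 and passes to O8. C1-O8 drops to a single bond.

Each reaction energy is taken between the reactant and the product, each at its lowest located minimum; the energies are electronic, in the gas phase; the two levels differ in how the energy is computed, not in the structures: the geometries are those of B3LYP-D3(BJ)/def2-SVP.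

At B3LYP-D3(BJ)/def2-SVP this step's reaction energy is 28.3 kcal/mol; at B3LYP-D3(BJ)/def2-TZVP it is 24.6 kcal/mol; the shift is -3.7 kcal/mol.

For this class (105 counted steps), the shift has a median of -3.7 kcal/mol, eight of ten from -4.2 kcal/mol to -3.3 kcal/mol; among those counted, this step lies inside that span.

Given a further step of the class, take 3.7 kcal/mol off its reaction energy at B3LYP-D3(BJ)/def2-SVP to estimate the one at B3LYP-D3(BJ)/def2-TZVP, with a margin of 0.5 kcal/mol (how far that span reaches from its median); the margin is on the shift between the two levels alone, not on how accurate either level is.

On this step 28.3 kcal/mol less 3.7 kcal/mol gives 24.6 kcal/mol, which is the value computed at B3LYP-D3(BJ)/def2-TZVP to the tenth.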